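`Brc1ccc([C@@H:1]2[CH:9]=[CH:7][S:5]2)cc1`

S5-C1 is the one bond that has to break in `Brc1ccc([C@@H:1]2[CH:9]=[CH:7][S:5]2)cc1>>Brc1ccc(/[CH:1]=[CH:9]/[CH:7]=[S:5])cc1`. Nothing forms as a new connection between atoms. S5-C7 rises to a double bond, C9-C1 rises to a double bond, and C7-C9 drops to a single bond.

Reading the left side: a four-membered ring of one sulfur and three carbons, with one carbon-carbon double bond in it. The bromophenyl group stands on C1, the ring carbon bonded to sulfur and to C9. C7 is the other ring carbon on sulfur. On the right the ring is gone: the aryl group is joined through C1, C9 and C7 to S5, at the far end of an open chain. S5 has two neighbours on the left and only C7 on the right. Walking along that chain: C9-C1 is double, C7-C9 single, S5-C7 double.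

All four changing bonds are ring bonds of the left-hand structure, so every ring bond is involved. No hydrogen moves: C1, C9 and C7 each carry one on both sides. The benzene ring with its bromine is drawn the same on both sides, and none of its bonds are on my list.

The step drawn here, read from left to right, is a four-electron ring opening of a 2H-thiete.

Open questions for the path. Where does the transition state lie? How high is it? Does the path run through one stage or through several? How far has the breaking bond got at the top?

Note to self: the percentages below count along the stretch in which the bonds change, and that stretch is only part of the whole path.

Bookkeeping for the energies: barriers are counted from the minimum at the reactant end of the path; unless something else is named they are given in electronic energy, in the gas phase, at B3LYP-D3(BJ)/def2-SVP. Bookkeeping for the bonds: charges are IAO charges and bond orders are Wiberg bond orders in the IAO basis.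

Now along the path from the ring end. The bond to watch is the ring bond that has to break, so what does it look like near the start of the stretch? In the calculation, 5% into the stretch of the path in which the bonds change, the electronic energy at B3LYP-D3(BJ)/def2-SVP in the gas phase stands at 5.9 kcal/mol above the minimum at the reactant end of the path; S5-C1 is 2.06 Å long (bond order 0.88).

Next, look for the top of the path and place it. The transition state lies at 58% of the stretch of the path in which the bonds change. And how far have the bond changes come there? Judged by how far the bond changes have come, the transition state is central. For the breaking ring bond on its own, S5-C1 reaches half of its change at 58% of the stretch of the path in which the bonds change.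

How high is that top? The calculation gives a barrier of 14.5 kcal/mol in electronic energy above the minimum at the reactant end of the path at B3LYP-D3(BJ)/def2-SVP in the gas phase. Alongside it, the same step has a barrier of 22.3 kcal/mol in electronic energy above the minimum at the reactant end of the path at ωB97M-V/def2-TZVP//B3LYP-D3(BJ)/def2-SVP in the gas phase.

And the shape of the path? The path runs in one stage.

On the far side of the saddle point, the thing to read is again the sulfur end of the old ring, at S5-C1. Here, 75% into the stretch of the path in which the bonds change, the electronic energy at B3LYP-D3(BJ)/def2-SVP in the gas phase stands at 12.7 kcal/mol above the minimum at the reactant end of the path; S5-C1 is 2.61 Å long (bond order 0.32).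

At 75% of that stretch the path is not yet at its end: the energy there lies 25.6 kcal/mol above the minimum at the product end of the path. The whole step has a reaction energy in electronic energy between the minima at the two ends of the path at B3LYP-D3(BJ)/def2-SVP in the gas phase that comes to -12.9 kcal/mol. B3LYP-D3(BJ)/def2-SVP puts this step's reaction energy too low: on the same geometries ωB97M-V/def2-TZVP gives -4.7 kcal/mol.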